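`O=[C:5]=[CH2:6].C[Si](C)(C)[C:7]#[CH:8]>>C[Si](C)(C)[C:7]1=[CH:8][C:5](=O)[CH2:6]1`

`O=[C:5]=[CH2:6].COC[C:7]#[CH:8]>>COC[C:7]1=[CH:8][C:5](=O)[CH2:6]1`

Read from left to right, both reactions drawn here are of one class: each is a [2+2] cycloaddition of a ketene with an alkyne to a cyclobutenone.

Common to the trimethylsilyl member and the methoxymethyl member: the ketene, with its carbonyl carbon C5 double-bonded to the methylene carbon C6, and a terminal alkyne, with C7 triple-bonded to C8, where C8 carries the hydrogen. Two bonds form, C6-C7 and C5-C8, and no bond breaks. C6-C5 drops to a single bond and C8-C7 drops to a double bond. The one group that changes sits on C7: in the trimethylsilyl member C7 is bonded to the silicon of a trimethylsilyl group, in the methoxymethyl member to the methylene carbon of a methoxymethyl group. C7 is itself one of the atoms taking a new bond, so the group stands directly on a reacting atom. The products are cyclobutenones: C5, C6, C7 and C8 make up the four-membered ring, C5 keeps its oxygen as a ketone, C6 is a ring methylene, C7-C8 is the ring double bond, and the group stays on C7.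

All barriers here are electronic energies in the gas phase; the zero of both barriers is the separated molecules; which barrier is the lower is said only for gaps over 1.0 kcal/mol; each structure is the one optimised at B3LYP-D3(BJ)/def2-SVP, whatever the level of its energy. At B3LYP-D3(BJ)/def2-SVP, the trimethylsilyl member has a barrier of 20.3 kcal/mol and the methoxymethyl member one of 22.1 kcal/mol; the trimethylsilyl member's is the lower by 1.8 kcal/mol. The barriers at ωB97M-V/def2-TZVP are 28.1 kcal/mol for the trimethylsilyl member and 29.3 kcal/mol for the methoxymethyl member; the trimethylsilyl member's is the lower by 1.2 kcal/mol. The barriers move by +7.8 kcal/mol for the trimethylsilyl member and by +7.2 kcal/mol for the methoxymethyl member between B3LYP-D3(BJ)/def2-SVP and ωB97M-V/def2-TZVP; the gap between the two, counted as the methoxymethyl member's barrier less the trimethylsilyl member's, changes from +1.8 kcal/mol to +1.2 kcal/mol, by 0.6 kcal/mol. Taking the counted pairs of the class together, 60 pairs of 53 reactions, 6.4 kcal/mol is the median size of a barrier's move and 0.9 kcal/mol that of a gap's; eight of ten gaps move by 1.8 kcal/mol or less; counted over the 50 pairs whose gap is called at B3LYP-D3(BJ)/def2-SVP: the same order at ωB97M-V/def2-TZVP in 47, the other order in none, too close to call in 3; the count holds this pair too. With a further pair of the class in view, the gap at B3LYP-D3(BJ)/def2-SVP carries over to ωB97M-V/def2-TZVP as it is, within 1.8 kcal/mol in eight cases of ten; the barriers themselves move at least twice as far: 6.4 kcal/mol in the median against 0.9 kcal/mol; these numbers are on the change of level alone, not on how true either level is. With 0.6 kcal/mol, the move of this pair's gap lies within the 1.8 kcal/mol that eight of ten keep; the order of the two holds, with the trimethylsilyl member the lower at B3LYP-D3(BJ)/def2-SVP as at ωB97M-V/def2-TZVP.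

How often such an estimate holds was counted on some computed cases of the class; for further cases it may hold less often.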